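For the step `C/[N+:2]([O-:1])=[CH:8]/C1CC1.FC(F)(F)[C:5]#[CH:9]>>C[N:2]1[O:1][CH:9]=[C:5](C(F)(F)F)[C@H:8]1C1CC1`, how far along its path does the saddle point lie, and where does that place this step among the steps of its class?

Two bonds have to be made, C8-C5 and O1-C9, and none has to be broken outright: C8-N2 drops to a single bond, and C5-C9 drops from a triple to a double bond. The left-hand molecule carries the atoms O1, N2 and C8 in a row, and the other carries C5 and C9 joined by its triple bond. The step drawn here, read from left to right, is a 1,3-dipolar cycloaddition of a nitrone to an alkyne.

In the nitrone, O1 bears the formal negative charge, N2 bears the formal positive charge, and N2 is doubly bonded to C8. Beyond this row of atoms, N2 bears a methyl group, and C8 bears one hydrogen and a cyclopropyl group, whose three-membered ring is joined to C8 through one of its carbons. In the alkyne, C9 is the end carbon and bears a hydrogen, while C5 bears a trifluoromethyl group.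

The labels pair the ends in one way. C8 meets C5, so the new C8-C5 bond joins the carbon with the cyclopropyl group to the carbon with the trifluoromethyl group. O1 meets C9, so the new O1-C9 bond joins the oxygen to the carbon with the hydrogen.

In the product the ring runs from N2 to O1, on to C9 and C5, then to C8 and back to N2. C5-C9 is the double bond of that ring, and N2 still bears its methyl group. The formal charges on N2 and O1 are gone as drawn. C8 now has four single bonds, to N2, to C5, to the cyclopropyl group and to its hydrogen, and it is drawn as a defined stereocentre. The groups on C8 and C5 stand on neighbouring atoms of the ring.

At the saddle point the reacting atoms form a ring of five atoms: O1, N2, C8, C5 and C9.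

Counted from the complex of the two partners, the energies are electronic, at B3LYP-D3(BJ)/def2-SVP in the gas phase; how far a bond has come is measured by the share made of its change in Wiberg bond order from end to end of the path. 11.6 kcal/mol up to the saddle point, -48.0 kcal/mol from end to end of the path. At the saddle point C8-C5 measures 2.31 Å (bond order 0.26) and O1-C9 measures 2.01 Å (bond order 0.37). On the mean the two forming bonds have come 29% of their way at the saddle point; the 223 steps of its class computed alike show a median of 31%, eight of ten between 28% and 33%: this step lies at the lower edge of that span, within a point of its end. These steps split at their median reaction energy, -43.3 kcal/mol: the more downhill half has its saddle points at a median of 29%, the other half at 32%: in this class the bonds have come less far at the saddle points of the more downhill steps; this step is of the more downhill half. Its class beside two others computed alike, in the order of their median reaction energies; each gives that median and the median of how far the bonds have come at the saddle points: this step's own class, 223 steps: -43.3 kcal/mol, 31%; 209 steps of the kind a four-electron ring opening of a 2H-oxete: -27.6 kcal/mol, 48%; 44 steps of the kind a loss of carbon dioxide from a 1,3,4-oxathiazol-2-one to a nitrile sulfide: +8.6 kcal/mol, 62%. A next step of this step's class has 3 points to allow for around the class's median: eight of ten or more of its steps keep within that; less far the more downhill that next step is.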